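What happens to the barrier when isoprene adds across an aldehyde carbonyl and the group beyond the aldehyde's methylene is changed from dimethylcarbamoyl to 2-furyl?

Let us start with what the drawing shows. Here is the first member: `C[C:8]([CH:9]=[CH2:4])=[CH2:7].CN(C)C(=O)C[CH:6]=[O:2]>>CN(C)C(=O)C[C@@H:6]1[CH2:4][CH:9]=[C:8](C)[CH2:7][O:2]1`. The diene `[CH2:4]=[CH:9][C:8](=[CH2:7])C` brings C4 and C7 as its two ends, with the methyl group on C8. The aldehyde `CN(C)C(=O)C[CH:6]=[O:2]` brings C6 and O2, the carbon and oxygen of its carbonyl. The second member keeps the diene and uses the aldehyde `c1coc(C[CH:6]=[O:2])c1`.

As drawn, C4-C6 forms and C7-O2 forms, and the product carries a ring of six atoms with oxygen in it. C6-O2, C4-C9 and C7-C8 drop to single bonds, and C9-C8 rises to a double bond. The changed group touches no reacting atom. It stands on the methylene, and that methylene is bonded to C6. So the change sits one atom away from a carbon that gains a bond.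

Now, what would one expect from these structures alone? The forecaster reasoned that neither group is conjugated with the reacting carbonyl. It expected the influence to arrive through induction and dipole. The forecaster argued that the polar dimethylcarbamoyl group would make C6 more electrophilic. The 2-furyl ring was thought to do less to sharpen the carbonyl. The forecaster expected the dipole of the dimethylcarbamoyl group to count for more in the transition state than in the reactants. It expected the dimethylcarbamoyl member to have the slightly lower barrier, with the methylene keeping the difference small.

Unless something else is named, barriers are counted from the separated molecules and given in electronic energy, in the gas phase, at ωB97M-V/def2-TZVP//B3LYP-D3(BJ)/def2-SVP. On the ranking of the two members, the blind forecast that the dimethylcarbamoyl member would have the lower barrier holds: the barrier in electronic energy above the separated molecules at ωB97M-V/def2-TZVP//B3LYP-D3(BJ)/def2-SVP in the gas phase for the dimethylcarbamoyl member, 25.1 kcal/mol, is lower than that for the 2-furyl member, 26.2 kcal/mol. As for the size of the gap, the blind forecast of 1.5 kcal/mol for the gap by which the dimethylcarbamoyl member would lie below the other, both barriers taken in electronic energy above the separated molecules at ωB97M-V/def2-TZVP//B3LYP-D3(BJ)/def2-SVP in the gas phase, came out 0.4 kcal/mol too large, which counts as a hit.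

Swap the dimethylcarbamoyl group for the 2-furyl ring and the barrier in electronic energy above the separated molecules at ωB97M-V/def2-TZVP//B3LYP-D3(BJ)/def2-SVP in the gas phase of the 2-furyl member lies 1.1 kcal/mol above that of the dimethylcarbamoyl member.

Now look at each transition state. In each member the reacting atoms form a ring of six atoms, exo in shape. The group stands one atom away from C6. The bond to ask about is C4-C6, then C7-O2, which closes on the oxygen of the same carbonyl. For how far each bond has come, by bond order is meant the Wiberg bond order in the IAO basis, at B3LYP-D3(BJ)/def2-SVP. Bond by bond, the two members are about the same in the C4-C6 distance, the C7-O2 distance, the mean share of their change in bond order that the two forming bonds have made and the synchronicity, all at the transition state. Placed on the path between reactants and product, the transition state is central in both members.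

The path ends at the product, `CC1=CC[C@@H](CC(=O)N(C)C)OC1` in the first member and `CC1=CC[C@@H](Cc2ccco2)OC1` in the second, and the reaction energy in electronic energy between the separate, relaxed molecules of the two sides at ωB97M-V/def2-TZVP//B3LYP-D3(BJ)/def2-SVP in the gas phase for the 2-furyl member, -30.0 kcal/mol, is lower than that for the dimethylcarbamoyl member, -28.7 kcal/mol. Finally, the barrier in electronic energy above the separated molecules at B3LYP-D3(BJ)/def2-SVP in the gas phase for the dimethylcarbamoyl member, 18.1 kcal/mol, is lower than that for the 2-furyl member, 20.3 kcal/mol.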